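The methoxymethyl member: `CC[C:5]#[N+:6][N-:7]C.COC[C:8](C)=[CH2:2]>>CC[C:5]1=[N:6][N:7](C)[CH2:2][C@:8]1(C)COC`. The acetyl member: `CC[C:5]#[N+:6][N-:7]C.CC(=O)[C:8](C)=[CH2:2]>>CC[C:5]1=[N:6][N:7](C)[CH2:2][C@@:8]1(C)C(C)=O`.

One class holds both reactions shown: taken from left to right as drawn, either one is a 1,3-dipolar cycloaddition of a nitrile imine to an alkene.

One group is swapped between the two structures: the methoxymethyl member has a methoxymethyl group on C8 where the acetyl member has an acetyl group. On the left-hand side of each reaction stand two molecules. One is the same nitrile imine in both, a chain of C5, N6 and N7 with an ethyl group on C5, a methyl group on N7, a triple bond C5-N6, a positive charge on N6 and a negative charge on N7. The other is an alkene with a methylene end, C2, double-bonded to C8, which carries a methyl group and the swapped group. On the right-hand side of each reaction stands one molecule with a five-membered ring of C5, N6, N7, C2 and C8. Two new bonds close that ring: C5-C8 forms and N7-C2 forms. C8-C2 drops to a single bond, C5-N6 is a double bond on the right, and the formal charges on N6 and N7 are gone. The swapped group stands directly on C8, an atom whose bonds change, on both sides: on an alkene carbon on the left, and on a ring carbon bonded to C5 and C2 on the right.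

Both reaction energies are defined alike: the difference between the separate, relaxed molecules of the two sides, with the left-hand side subtracted; the level B3LYP-D3(BJ)/def2-SVP and the gas phase are common to the four reaction energies; the same structures, optimised at B3LYP-D3(BJ)/def2-SVP, are used for both kinds of energy, and the harmonic frequencies come from that level; reaction energies are ranked with their signs, the more negative being the lower, and not ranked at 1.0 kcal/mol or less apart; in the free energies the temperature is 298.15 K and each molecule is an ideal gas at 1 atm; two molecules end as one in both reactions: translation and rotation are given up for vibration, a loss of entropy that the free energy counts and the electronic energy does not.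

In electronic energy the methoxymethyl member shows a reaction energy of -65.4 kcal/mol, the acetyl member one of -63.2 kcal/mol: the methoxymethyl member is lower in reaction energy by 2.2 kcal/mol.

For the reaction energy in free energy the calculation returns -45.2 kcal/mol for the methoxymethyl member and -43.3 kcal/mol for the acetyl member; the two differ by 1.9 kcal/mol, with the methoxymethyl member the lower.

Run the acetyl member's reaction forwards and the methoxymethyl member's backwards, on paper: the energy of that exchange is the acetyl member's reaction energy less the methoxymethyl member's.

The shifts from electronic energy to free energy are +20.2 kcal/mol (the methoxymethyl member) and +19.9 kcal/mol (the acetyl member): the difference goes from +2.2 kcal/mol to +1.9 kcal/mol, a change of 0.3 kcal/mol.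

In this class, where 178 pairs of 213 reactions are counted, signs aside, the median is 19.4 kcal/mol for a reaction energy's shift and 0.4 kcal/mol for a difference's change, and 0.8 kcal/mol bounds the change in eight pairs out of ten; for the 123 pairs that can be ranked in electronic energy, the ranking in free energy is the same in 113, reversed in none and too close to call in 10; this pair is one of the pairs counted for the class.

In the case of one more pair from this class, take the difference as it stands in electronic energy and use that value in free energy: eight pairs out of ten stay within 0.8 kcal/mol; in 113 of the 123 ranked pairs the lower member stays the same; a difference changes by 0.4 kcal/mol in the median, a reaction energy on its own shifts by 19.4 kcal/mol: at least twice as much; the accuracy of the harmonic treatment is not what these counts test.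

In this pair the difference changes by 0.3 kcal/mol, within the rule's 0.8 kcal/mol; the methoxymethyl member stays the lower member, in electronic energy and in free energy.

How often such an estimate holds was counted on some computed cases of the class; for further cases it may hold less often.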